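The groups at the reacting atoms are the place to start, and they can be read straight from the drawing: `CC(C)O[C:10](=[O:1])[CH:3]=[C:9]=[O:8].C=C[CH:2]=[O:5]>>C=C[C@@H:2]1[O:1][C:10](OC(C)C)=[CH:3][C:9](=[O:8])[O:5]1`. As drawn, from left to right, this step is a [4+2] cycloaddition of an alpha-oxoketene with a carbonyl compound to a 1,3-dioxin-4-one.

The left-hand molecule is an isopropyl ester with a ketene attached to it. The ester carbon C10 bears the isopropoxy group and the carbonyl oxygen O1, and it is joined to C3, a carbon with one hydrogen. C3 is double-bonded to the ketene carbon C9, and C9 is double-bonded to O8. The other molecule is acrolein. Its aldehyde carbon C2 bears one hydrogen and a vinyl group, and it is double-bonded to the aldehyde oxygen O5. The two carbons of the vinyl group take no part in the bond changes as drawn.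

Two bonds form, and each joins one molecule to the other. In O1-C2, the ester's carbonyl oxygen bonds to the aldehyde carbon. In C9-O5, the aldehyde oxygen bonds to the ketene carbon. The remaining drawn changes run through the old double bonds: O1-C10 drops to a single bond, C10-C3 rises to a double bond, C3-C9 drops to a single bond, and C2-O5 drops to a single bond.

The product is a six-membered ring of C2, O1, C10, C3, C9 and O5. C2 now bears two ring oxygens, its hydrogen and the vinyl group. C10 bears the isopropoxy group and a double bond to C3. C9 is a ring carbonyl carbon, with O8 as its carbonyl oxygen.

The geometries come from B3LYP-D3(BJ)/def2-SVP; the barriers, electronic energies in the gas phase, count from the separated molecules. From M06-2X/def2-TZVP to ωB97M-V/def2-TZVP this step's barrier goes from 9.1 kcal/mol to 7.8 kcal/mol: by -1.3 kcal/mol. Its class, 67 steps computed alike, has a median of -1.4 kcal/mol for that change, with eight of ten from -2.1 kcal/mol to -0.9 kcal/mol: this step lies inside that span. What to allow for on a next step of this class computed alike: 0.7 kcal/mol around the barrier at M06-2X/def2-TZVP with the class's median added, as in eight of ten or more of these steps. This step's own sum, 7.7 kcal/mol, misses its barrier at ωB97M-V/def2-TZVP by 0.1 kcal/mol: within the allowance; with nothing added the two barriers lie 1.3 kcal/mol apart; this step is one of the 67 steps counted.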